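Notes on this one, for later. The forecaster could see the structures, the bonds that change and what was asked. It could see no number of the calculation. Here is what it had in front of it: `[C@@H]1(CC[N:4](C)[C@@H](C1)C(C)C)OC(c1ccccc1)c1ccccc1.[CH3:5][Br:6]>>c1cc(C(c2ccccc2)O[C@H]2CC[N+:4]([CH3:5])(C)[C@H](C(C)C)C2)ccc1.[Br-:6]`.

What happens here is an SN2 attack on an alkyl halide by a tertiary amine. The substrate is built on a six-membered ring with one nitrogen. An isopropyl group stands on a ring carbon next to that nitrogen, and further round the ring an ether oxygen carries a carbon with two phenyl rings. N4 is the ring nitrogen and also bears a methyl group. C5 is the carbon of the bromomethane, bonded to Br6. N4-C5 forms and C5-Br6 breaks.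

The forecaster reasoned that two neutral molecules becoming a separating cation and anion would give a strongly polar transition state with poorly stabilised charges. It thought the basicity of N4 should help. The forecaster expected the isopropyl group beside N4 to make the approach of C5 somewhat costlier than for a simple trialkylamine. It argued that the large framework of the amine should help a bit with the charge separation. The forecaster reasoned that joining two molecules into one should add a free-energy cost on top of the electronic barrier. It expected a late transition state, since charge would have to develop substantially. The forecaster expected C5-Br6 to be strongly stretched. It pictured the groups around N4 as keeping N4-C5 somewhat long.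

Now the calculation. The neural network potential OrbMol v2 gave both energies and geometries. Counting starts at the separated molecules, in gas-phase free energy (low modes treated after Grimme, 298 K, 1 atm), save where noted.

How high is the step? The calculation arrives at a barrier of 39.1 kcal/mol. The blind forecast of 30.0 kcal/mol for the barrier lay 9.1 kcal/mol too low. The barrier belongs to a single initial conformer.

Next, the bonds at the saddle point. GFN2-xTB supplied both the charges and the Wiberg bond orders. The optimised structure carries an N4-C5 bond order of 0.40 in the transition structure beside a C5-Br6 bond order of 0.54.

Then the lengths, with the bromide side taken up here. The bromomethane comes with C5-Br6 of length 1.94 Å at the path's reactant end. Against that stands C5-Br6 measuring 2.48 Å at the saddle point. The guess of 2.47 Å for C5-Br6 proved 0.01 Å too short.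

On the nitrogen side, the cation has an N4-C5 distance of 1.50 Å in the path's last minimum. Beside it goes N4-C5 measuring 1.95 Å at the transition state. The forecast of 2.05 Å for N4-C5 lay 0.10 Å too long. The potential was trained to match ωB97M-V/def2-TZVPD.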